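`CC(=O)/[C:5](C)=[S+:3]/[O-:6].CC(=O)[C:4]#[CH:1]`

The ring to watch has five atoms, C5, S3, O6, C1 and C4, and it appears on the right of this step: `CC(=O)/[C:5](C)=[S+:3]/[O-:6].CC(=O)[C:4]#[CH:1]>>CC(=O)[C@:5]1(C)[S:3][O:6][CH:1]=[C:4]1C(C)=O`. As drawn, from left to right, this step is a 1,3-dipolar cycloaddition of a sulfine (a thiocarbonyl oxide) to an alkyne. This sulfine has two forms, and this step starts from the one with the larger group on carbon across from the oxygen; its barrier and reaction energy count from that form alone. Partner A is `CC(=O)/[C:5](C)=[S+:3]/[O-:6]`, which bears S3, C5 and O6, and partner B is `[CH:1]#[C:4]C(C)=O`, which bears C1 and C4.

Reading the drawing: C5 carries a methyl group and an acetyl group and is double-bonded to S3, which carries O6. S3 holds the formal plus charge, O6 the formal minus. C4 carries an acetyl group and is triple-bonded to C1, the end of the alkyne, which carries a hydrogen. Two bonds have to form, C5-C4 and O6-C1. C5-S3 drops to a single bond. C4-C1 is drawn triple on the left and double in the ring. S3-O6 is drawn single on both sides. In the product, C5 holds its methyl and acetyl groups plus S3 and C4, and an acetyl group stands on each of the two carbons joined by the new C5-C4 bond.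

A note for what comes next: by bond order is meant the Wiberg bond order in the IAO basis, by charge the IAO charge, at B3LYP-D3(BJ)/def2-SVP. Open questions for later me: how long are the two new contacts at the transition state, how far has each come, which one has gone further, which partner gives electrons, what does the bending cost, how high is the climb?

The optimised transition state has C5-C4 at 2.59 Å and O6-C1 at 1.80 Å at the transition state. For comparison, the ring in the product has a C5-C4 distance of 1.52 Å at the product end of the path and an O6-C1 distance of 1.34 Å. Now the progress of each new bond. C5-C4 has covered 19% of the way to its product bond order at the transition state, and O6-C1 has covered 43% of the way to its product bond order. At the transition state, O6-C1 is further along than C5-C4. For the three ring bonds already present, the same structure has a C5-S3 bond order of 1.36 at the transition state, a C4-C1 bond order of 2.33 and an S3-O6 bond order of 1.08. Where does this structure lie between the two ends? This is an early transition state, and the path runs in one stage.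

Which partner gives electrons? Partner A has given up 0.09 e of charge at the transition state, and partner B has taken up 0.09 e of charge at the transition state. And which pairing of frontier orbitals sits closer? The gap from the HOMO of partner A to the LUMO of partner B at B3LYP-D3(BJ)/def2-SVP, 5.3 eV, is larger than the gap from the HOMO of partner B to the LUMO of partner A at B3LYP-D3(BJ)/def2-SVP, 4.3 eV.

Energies next. The setting, unless another is named: electronic energy with zero-point energy, ωB97M-V/def2-TZVP//B3LYP-D3(BJ)/def2-SVP, the gas phase, with a barrier measured from the complex of the two partners. For the climb, the calculation gives a barrier of 27.5 kcal/mol above the complex of the two partners, in electronic energy with zero-point energy at ωB97M-V/def2-TZVP//B3LYP-D3(BJ)/def2-SVP in the gas phase. What does it cost to bend each partner into shape, and what comes back from their contact? The 12.2 kcal/mol of electronic energy to distort partner A, the 9.7 kcal/mol of electronic energy to distort partner B and the electronic interaction energy of -16.5 kcal/mol between them add up to the barrier of 5.4 kcal/mol in electronic energy above the separated molecules at B3LYP-D3(BJ)/def2-SVP in the gas phase. Where does the step end? The path closes out with a -44.2 kcal/mol reaction energy between the minima at the two ends of the path, in electronic energy with zero-point energy at ωB97M-V/def2-TZVP//B3LYP-D3(BJ)/def2-SVP in the gas phase.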